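`COc1ccc([C:1]2=[C:5](C)[CH2:3][O:2][C:6](=O)[CH2:9]2)cc1`

The reactant is a six-membered ring with an ester group built into it. Read from the drawing, C1 carries a methoxyphenyl group and is joined by a double bond to C5, which carries a methyl group. C5 is bonded to the methylene carbon C3, and C3 to the ring oxygen O2. O2 is bonded to the carbonyl carbon C6, and C6 to a second methylene carbon, C9, which is bonded back to C1. The step as drawn is `COc1ccc([C:1]2=[C:5](C)[CH2:3][O:2][C:6](=O)[CH2:9]2)cc1>>COc1ccc([C:1]([C:5](C)=[CH2:3])=[CH2:9])cc1.O=[C:6]=[O:2]`. The step drawn here, read from left to right, is a retro-hetero-Diels-Alder loss of carbon dioxide from a 3,6-dihydro-2-pyranone to a diene.

On the right stand two molecules. One is a diene with C1 and C5 as its inner carbons and C9 and C3 as its methylene ends, still bearing the methoxyphenyl group on C1 and the methyl group on C5. The other is carbon dioxide, which holds C6, O2 and the carbonyl oxygen. Two bonds break, C9-C6 and C3-O2, and these are the two that tie the carbon dioxide unit to the rest of the ring. C1-C5 drops to a single bond, while C9-C1 and C5-C3 each rise to a double bond, and O2-C6 gains double-bond character.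

The forecaster pictured six electrons moving around the ring in a single cyclic array. It expected one transition state and no intermediate, with everything happening in one stage. The forecaster reasoned that two ring bonds would have to stretch at once, and that the only driving force at the transition state would be the incipient diene conjugation and the forming second carbon-oxygen pi bond. It also expected the methoxyaryl group on C1 to delocalize charge building up there, and it thought the methyl group on C5 would give some further help. The forecaster inferred one figure for the barrier from these considerations.

The forecaster argued that the allylic bond C3-O2 would be the weaker of the two and would run ahead, with C9-C6 following in the same stage. Stretching C3-O2 first should put negative character on O2, which the carbonyl at C6 could take up. Positive character at C3 should be stabilized by the adjacent double bond. The forecaster thought that breaking C9-C6 first would need a less stable carbanion-like carbon next to C1. The transition state was expected to be central, with both bonds stretched and the carbon dioxide unit not yet linear.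

The charges are IAO charges and the bond orders are of Wiberg's kind, in the IAO basis. What follows is electronic energy at B3LYP-D3(BJ)/def2-SVP in the gas phase wherever nothing else is named, with each barrier counted from the minimum at the reactant end of the path. The atoms to watch on the climb are the ends of the two breaking bonds, C9-C6 and C3-O2. On the climb, 25% into the stretch of the path in which the bonds change, the electronic energy at B3LYP-D3(BJ)/def2-SVP in the gas phase stands at 28.3 kcal/mol above the minimum at the reactant end of the path; C9-C6 is 1.56 Å long (bond order 0.89), C3-O2 is 1.92 Å long (0.61).

Where does the transition state lie? The transition state comes at 52% of the stretch of the path in which the bonds change, and the blind forecast that the transition state would be central holds: judged by how far the bond changes have come, the transition state is central. At the crest the path shows a barrier of 36.2 kcal/mol in electronic energy above the minimum at the reactant end of the path at B3LYP-D3(BJ)/def2-SVP in the gas phase. Beside it stands a barrier of 42.7 kcal/mol in electronic energy above the minimum at the reactant end of the path at ωB97M-V/def2-TZVP//B3LYP-D3(BJ)/def2-SVP in the gas phase. The blind forecast of 40.0 kcal/mol for the barrier in electronic energy above the minimum at the reactant end of the path at B3LYP-D3(BJ)/def2-SVP in the gas phase came out 3.8 kcal/mol too high.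

Which of the two ring bonds moves ahead, and by how much? C3-O2 reaches half of its change at 36% of the stretch of the path in which the bonds change, and C9-C6 reaches half of its change at 66% of that stretch. At the transition state, C3-O2 is further along than C9-C6. The sequence: the blind forecast that C3-O2 would change before C9-C6 along the path holds: along the path C9-C6 lags behind C3-O2. As for the shape of the path, the forecast that the path would run in one stage holds: along the path the bonds change in one stage.

On the other side of the crest, the same two lengths and bond orders deserve a second look. 99% into the stretch of the path in which the bonds change, the electronic energy at B3LYP-D3(BJ)/def2-SVP in the gas phase stands at 17.3 kcal/mol above the minimum at the reactant end of the path; C9-C6 is 2.35 Å long (bond order 0.09), C3-O2 is 2.62 Å long (0.02). At 99% of that stretch the path is not yet at its end: the energy there lies 17.4 kcal/mol above the minimum at the product end of the path. The calculation gives a reaction energy in electronic energy between the minima at the two ends of the path at B3LYP-D3(BJ)/def2-SVP in the gas phase that comes to -0.1 kcal/mol.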